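How far along its path does the saddle point of this step lie, and does that go with the rest of its class?

Let us begin with what the drawing carries at the reacting atoms: `CO/[C:1]([CH:9]=[CH2:5])=[CH:7]\COC/[CH:4]=[CH:2]/OC>>CO[C:1]1=[CH:9][CH2:5][C@@H:2](OC)[C@@H:4]2COC[C@H:7]12`. Stripped of labels, the reactant is `C=C/C(=C/COC/C=C/OC)OC` and the product is `COC1=CC[C@@H](OC)[C@@H]2COC[C@H]12`. C1 carries a methoxy group and no hydrogen. C2 carries the second methoxy group and one hydrogen. C5 is a methylene end, bound to C9 by its double bond. C9 has one hydrogen and stands between C5 and C1. C7 and C4 each carry one hydrogen and one methylene group. Those two methylene groups are joined through an ether oxygen, and this chain of three atoms links C7 to C4 within the single molecule of the reactant.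

As drawn, from left to right, this step is an intramolecular Diels-Alder reaction.

Now let us go through the step atom by atom. The four carbons C5, C9, C1 and C7 make up the diene, with the double bonds C5-C9 and C1-C7 joined by the single bond C9-C1. The carbons C4 and C2 make up the dienophile, a double bond with the methoxy group at its C2 end and the chain at its C4 end. Two new bonds form in this step. C5-C2 closes between the methylene end and the carbon with the methoxy group, and C7-C4 closes between the two carbons that hold the chain. The remaining changes lie in bonds already present. C5-C9 drops to a single bond, C1-C7 drops to a single bond and C2-C4 drops to a single bond, while C9-C1 rises to a double bond. No bond breaks in this step.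

In the product, a six-membered ring runs through C1, C9, C5, C2, C4 and C7. The chain from C7 to C4 now closes a second ring of five atoms, four carbons and the oxygen, and the two rings share the new C7-C4 bond. C1 still carries its methoxy group and stands in the double bond to C9. C5 is now a ring methylene between C9 and C2. C2 still holds its methoxy group and its hydrogen, and C2, C4 and C7 are three stereocentres as drawn.

How far a bond has come means the share that it has made of its change in Wiberg bond order between the path's two ends; energies are electronic, at B3LYP-D3(BJ)/def2-SVP, in the gas phase, counted from the minimum at the reactant end of the path. This step's barrier is 24.9 kcal/mol and its reaction energy -37.7 kcal/mol. The saddle point in numbers: C5-C2 2.27 Å (bond order 0.34) and C7-C4 2.21 Å (bond order 0.36). There the two forming bonds have come 35% of their way on the mean; in its class, 166 steps computed alike, the median is 35% and eight of ten lie between 33% and 38%: this step lies inside that span. Cut in two at their median reaction energy, -36.3 kcal/mol, these steps part so: the more downhill half has its saddle points at a median of 34%, the other half at 37%: in this class the bonds have come less far at the saddle points of the more downhill steps; this step is of the more downhill half. Its class beside two others computed alike, in the order of their median reaction energies; each gives that median and the median of how far the bonds have come at the saddle points: this step's own class, 166 steps: -36.3 kcal/mol, 35%; 90 steps of the kind a Wolff rearrangement: -23.2 kcal/mol, 40%; 54 steps of the kind an ester pyrolysis (syn elimination of an acid from a carboxylic or carbonic ester): +9.6 kcal/mol, 53%. A next step of this step's class has 3 points to allow for around the class's median: eight of ten or more of its steps keep within that; less far the more downhill that next step is. At the more reliable ωB97M-V/def2-TZVP the median reaction energy for the Wolff rearrangement would be about -33 kcal/mol in place of -23.2 kcal/mol.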